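The forecaster had the two structures in front of it, along with the list of bonds that change, and it had no energy, length or charge from any calculation. The step as drawn is `C[Se:3]c1ccc(C(F)(F)F)cc1.C[C@@:7]1(C(F)(F)F)[O:9][O:4]1>>C[Se@@:3](c1ccc(C(F)(F)F)cc1)=[O:9].C[C:7](C(F)(F)F)=[O:4]`. The step drawn here, read from left to right, is an oxidation of a selenide to the selenoxide by a dioxirane. Partner A is `C[Se:3]c1ccc(C(F)(F)F)cc1`, which bears Se3, and partner B is `C[C:7]1(C(F)(F)F)[O:9][O:4]1`, which bears O4, C7 and O9.

Anyone can read the drawings. Partner A has a selenium atom carrying a methyl group and an aryl ring, and that ring has a trifluoromethyl group opposite the selenium. Partner B is a three-membered ring of one carbon and two oxygens, and its carbon carries a methyl group and a trifluoromethyl group. Se3-O9 forms, O9-O4 and O9-C7 break, and O4-C7 rises to a double bond in the ketone.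

From these structures one would expect the selenium lone pair to attack O9 along the line of the O9-O4 bond. The forecaster reasoned that the trifluoromethyl group on the ring carbon would make the peroxide oxygens more electrophilic. It reasoned that selenium should be a soft and strongly nucleophilic centre, and that the trifluoromethyl group on the aryl ring would offset some of that. The forecaster concluded that the barrier should be a low one. It reasoned that trading a peroxide ring for a carbonyl group and a strong selenium-oxygen bond would release plenty of energy, and that this would keep the transition state early. An early transition state should leave O9-O4 stretched only in part, and the forecaster expected Se3-O9 to be still long.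

Now to the optimised structure, starting with the new bond. The selenoxide ends up with Se3-O9 measuring 1.66 Å at the product end of the path. The saddle point of the calculation has Se3-O9 measuring 2.50 Å at the transition state. The forecast of 2.25 Å for Se3-O9 was 0.25 Å too short.

The peroxide link comes next. The dioxirane starts with O9-O4 measuring 1.50 Å at the reactant end of the path. Its stretched form shows O9-O4 measuring 1.71 Å at the transition state. The forecast of 1.95 Å for O9-O4 was 0.24 Å too long.

The remaining bond in play gives O9-C7 measuring 1.38 Å at the reactant end of the path and O9-C7 measuring 1.38 Å at the transition state.

What moves as the molecules cross the saddle? The structure carries a single imaginary frequency of 163i cm-1. Of the stretching of the three forming and breaking bonds in the imaginary mode, Se3-O9 makes up 61%. Of the stretching of the three forming and breaking bonds in the imaginary mode, O9-O4 makes up 38%. Of the stretching of the three forming and breaking bonds in the imaginary mode, O9-C7 makes up 0%.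

Lengths alone leave open how far each bond has come, and bond orders give a second ruler. The charges are IAO charges and the bond orders are of Wiberg's kind, in the IAO basis, at B3LYP-D3(BJ)/def2-SVP. Se3-O9 has covered 20% of the way to its product bond order at the transition state. O9-O4 has covered 29% of the way to its product bond order, and O9-C7 has covered 0% of the way to its product bond order. On average the three forming and breaking bonds stand at 16% of their change in bond order. The blind forecast that the transition state would be early holds: the transition state is early.

What does the rest of the path look like? The path runs in two stages through a single transition state, with no minimum between them. Along the path O9-O4 changes before O9-C7. For the two bonds in the ring of partner B, the bond order of O9-C7 at the transition state, 0.93, is larger than that of O9-O4, 0.69.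

Which way does the charge travel on the way up? Partner A has given up 0.27 e of charge at the transition state, and partner B has taken up 0.27 e of charge at the transition state. On the atoms, the selenium shows Se3 with a charge of 0.20 e at the reactant end of the path and then Se3 with a charge of 0.38 e at the transition state. The oxygen on its way to selenium shows O9 with a charge of -0.22 e at the reactant end of the path and then O9 with a charge of -0.31 e at the transition state. Its neighbour in the ring shows O4 with a charge of -0.22 e at the reactant end of the path and then O4 with a charge of -0.32 e at the transition state. For the frontier orbitals of the separate molecules, the gap from the HOMO of partner B to the LUMO of partner A at B3LYP-D3(BJ)/def2-SVP, 7.2 eV, is larger than the gap from the HOMO of partner A to the LUMO of partner B at B3LYP-D3(BJ)/def2-SVP, 4.6 eV.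

That leaves the energies. What follows is electronic energy with zero-point energy at ωB97M-V/def2-TZVP on geometries from B3LYP-D3(BJ)/def2-SVP in the gas phase, with each barrier counted from the separated molecules, wherever nothing else is named. Getting the two partners into their transition-state shapes has a price. The electronic distortion energy of partner B at B3LYP-D3(BJ)/def2-SVP in the gas phase, 9.3 kcal/mol, is larger than that of partner A, 0.7 kcal/mol. Set against that price is an electronic interaction energy of -16.6 kcal/mol between the two distorted partners at the transition state at B3LYP-D3(BJ)/def2-SVP in the gas phase. Across the whole step the calculation gives a reaction energy of -36.4 kcal/mol at ωB97M-V/def2-TZVP//B3LYP-D3(BJ)/def2-SVP in the gas phase, in electronic energy with zero-point energy, between the separate, relaxed molecules of the two sides. The climb itself comes out as a 3.4 kcal/mol barrier at ωB97M-V/def2-TZVP//B3LYP-D3(BJ)/def2-SVP in the gas phase, in electronic energy with zero-point energy, above the separated molecules. The blind forecast of 10.0 kcal/mol for the barrier in electronic energy with zero-point energy above the separated molecules at ωB97M-V/def2-TZVP//B3LYP-D3(BJ)/def2-SVP in the gas phase was 6.6 kcal/mol too high.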